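`C[CH:6]=[N+:2]=[N-:1].Fc1ccc([C:7](c2ccccc2)=[S:5])cc1`

What joins to what when this diazo compound meets this thiocarbonyl partner, and what does each reacting atom carry?

Start with the groups on the reacting atoms. In the diazo partner, C6 carries a methyl group and one hydrogen and is double-bonded to N2, the central nitrogen, which bears a formal positive charge; the terminal nitrogen, N1, bears a formal negative charge. In the thiocarbonyl partner, C7 is double-bonded to S5 and carries two rings: a phenyl ring and a second phenyl ring with a fluorine para to C7. With these labels, the step is `C[CH:6]=[N+:2]=[N-:1].Fc1ccc([C:7](c2ccccc2)=[S:5])cc1>>C[C@H:6]1[N:2]=[N:1][C@@:7](c2ccccc2)(c2ccc(F)cc2)[S:5]1`.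

The step drawn here, read from left to right, is a 1,3-dipolar cycloaddition of a diazo compound to a thiocarbonyl group.

The other way round in which these two partners could join is not computed here, so this calculation says nothing on which way round is preferred.

The left side holds two separate molecules: diazoethane, with its chain of C6, N2 and N1, and a diaryl thioketone. The right side holds one molecule, a five-membered ring running from C6 through N2, N1, C7 and S5 and back to C6. Two bonds form. C6-S5 joins the carbon end of the diazo chain to the sulfur, and N1-C7 joins the terminal nitrogen to the thiocarbonyl carbon. C6-N2 drops to a single bond, and S5-C7 drops to a single bond. In the ring, N2 and N1 are joined by a double bond and carry no formal charge. S5 links C6 and C7 through two single bonds. C6 has four different neighbours: the methyl group, its hydrogen, N2 and S5. C7 also has four different neighbours: N1, S5 and the two rings. The product is drawn with a defined configuration at each of these two carbons.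

All energies are electronic energies in the gas phase; both levels are run on one set of geometries, from B3LYP-D3(BJ)/def2-SVP; by reaction energy is meant the difference between the separate, relaxed molecules of the two sides.

The reaction energy of this step is -25.4 kcal/mol at B3LYP-D3(BJ)/def2-SVP, -22.5 kcal/mol at B3LYP-D3(BJ)/def2-TZVP; the shift is +2.9 kcal/mol.

Among the 71 steps counted for this class, the median shift is +3.5 kcal/mol and eight of ten fall between +2.7 kcal/mol and +4.6 kcal/mol; not among those counted, this step lies inside that span.

With a further step of this class in hand, add 3.5 kcal/mol to its reaction energy at B3LYP-D3(BJ)/def2-SVP to estimate the one at B3LYP-D3(BJ)/def2-TZVP, allowing 1.1 kcal/mol (how far that span reaches from its median); such a margin covers the move from one level to the other and says nothing of the error left at the second.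

This step by the rule: -25.4 kcal/mol plus 3.5 kcal/mol comes to -21.9 kcal/mol; at B3LYP-D3(BJ)/def2-TZVP the calculation gives -22.5 kcal/mol; the difference, 0.6 kcal/mol, is inside the margin. For steps of this kind the more reliable ωB97M-V/def2-TZVP puts the reaction energy about 9 kcal/mol lower than B3LYP-D3(BJ)/def2-TZVP does, which would make it about -32 kcal/mol for this step.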